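`[NH:5]([C:2]([CH2:4]N(c1ccc(OC)cc1)S(=O)(=O)c1c(C)[nH]nc1C)=[O:7])[c:6]1[cH:1]c(ccc1C)Cl`

The thing that moves here is the C2-N5 bond, the link between a carbonyl carbon and its amide nitrogen in this molecule: `[NH:5]([C:2]([CH2:4]N(c1ccc(OC)cc1)S(=O)(=O)c1c(C)[nH]nc1C)=[O:7])[c:6]1[cH:1]c(ccc1C)Cl`. The neural network potential OrbMol v2 produced both energies and geometries. C2 holds O7 through its double bond and also holds C4, a methylene carbon. N5 holds H5 and C6, and C6 belongs to a benzene ring. The motion is a rotation around the carbon-nitrogen bond in an N-aryl amide. On that ring, a methyl group sits on the carbon to one side of C6. On the other side lies C1, which carries hydrogen, and the next ring carbon along carries chlorine. Past C4 comes a sulfonamide nitrogen, which holds a methoxyphenyl ring and a sulfonyl group, and the sulfur of that group sits on a dimethylpyrazole ring.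

The drawing leaves a lot open, so here are my questions. Which group on N5 faces O7 at each end of the motion? How do those groups lie at the top? What happens to the C2-N5 length and to the shape at N5 along the way? Do the neighbouring bonds respond? Do the big groups on either side stay put? How high is the top, and where does the end lie against the start?

Shape first. C6 and H5 trade places: C6 is on the side of O7 at the start, H5 at the end. At the saddle point both groups on N5 lean toward O7, one on each face of the carbonyl plane. The torsion O7-C2-N5-H5 reads 74° in the transition state, against about -160° at the start and about 5° at the end. At the saddle point the torsion O7-C2-N5-C6 comes to -56°; it is about -10° at the start and about -175° at the end.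

Now the axis itself and the nitrogen at its end. At the start C2-N5 is 1.36 Å, at the saddle point 1.44 Å, at the end 1.36 Å. At the start the sum of the three bond angles at N5 is 354°, at the transition state about 340°, at the end 360°.

Then the other bonds around C2. C2-O7 runs from 1.21 Å through 1.20 Å in the transition state to 1.22 Å. At the start C2-C4 is 1.53 Å, at the saddle point 1.51 Å, at the end 1.52 Å.

Now the outer groups. The group joined through C4-C2 turns as well. Behind C4 hang the sulfonamide and its rings. The group joined through N5-C6 turns as well. Behind C6 is the ring with chlorine and methyl. The twist about N5-C6 (zero when flat) is about 60° at the start, about 40° at the saddle point and about 60° at the end. The potential stands in for ωB97M-V in def2-TZVPD. That covers the geometry, and the heights come next.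

Barriers start from the starting minimum, as gas-phase electronic energy, where nothing else is named. The path crosses a saddle point 14.5 kcal/mol above the start in electronic energy, and the thermal count gives a barrier of 14.3 kcal/mol in free energy at 298 K, Grimme's treatment of low modes. The path was followed from a single initial conformer. The step ends 2.3 kcal/mol above its start in electronic energy. The free energy of the step at 298 K comes to 2.0 kcal/mol. The profile also carries 12.2 kcal/mol in electronic energy for the reverse step. Just one of the two ways over the top was computed.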